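Let me take this one step at a time. I begin with what the forecaster could see. It saw the structures and the bonds that change. It saw no number from the calculation. I take the same drawing: `[c:1]12[cH:9][cH:4]c(cc2[C@](C(F)(F)F)(OCC2CC2)OC(=O)N1)Cl.[CH3:8]>>O=C1N[C:1]2C(=CC(Cl)=[CH:4][C@H:9]2[CH3:8])[C@](OCC2CC2)(O1)C(F)(F)F`

The drawing shows an addition of a small carbon radical to a ring carbon of a six-membered aromatic ring.

I read the atoms first. C8 is the methyl carbon. C9 is a ring carbon that bears hydrogen, and its ring neighbours are C1 and C4. C1 carries the ring nitrogen of the cyclic carbamate. In the product C9 carries the methyl group and its hydrogen. One bond forms, C9-C8. C1-C9 and C9-C4 drop to single bonds in the product. That is all I can read off the drawing, so I move on to the forecast.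

The forecaster reasoned that attack at C9 would give a ring radical with its spin spread over several ring carbons. It thought the new carbon-carbon sigma bond would pay for the partial loss of aromatic character. It concluded that the step should release energy and that the transition state should be early. For the height of the barrier, the forecaster reasoned from methyl addition to plain benzene. It expected spin delocalisation onto the nitrogen-bearing carbon to lower that barrier. Weak long-range attraction between the partners might help too. The forecaster concluded that the barrier should sit somewhat below the benzene value. It reasoned that an early transition state should leave the forming C9-C8 bond much longer than a normal single bond.

I set the forecast aside and turn to the calculation. Throughout, I use the setting: gas-phase electronic energy, with barriers counted from the separated molecules.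

Behind energies and coordinates stands OrbMol v2, a neural network potential.

How high is the climb? The calculation yields a barrier that comes to 6.6 kcal/mol. The blind guess of 8.0 kcal/mol for the barrier proved 1.4 kcal/mol too high. The barrier is that of a single starting conformer.

For the whole step I have a reaction energy that comes to -19.4 kcal/mol between the separate, relaxed molecules of both sides.

Now the geometry, beginning with the two ring bonds at C9. In the reactant I read C1-C9 at 1.39 Å at the reactant end of the path and C9-C4 at 1.38 Å at the reactant end of the path. The optimised transition state has C1-C9 measuring 1.42 Å at the transition state and C9-C4 at 1.41 Å at the saddle point. The product shows C1-C9 of length 1.50 Å in the path's last minimum and C9-C4 at 1.50 Å at the path's product end.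

One bond remains, the new one. The product has C9-C8 at 1.55 Å at the product end. The saddle point has a C9-C8 distance of 2.19 Å in the transition structure. The guess of 2.30 Å for C9-C8 lay 0.11 Å too long. The potential was built to copy ωB97M-V/def2-TZVPD. The energy of the separated reactants was raised by four tenths of a kcal/mol, a correction fitted to DFT on related steps.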